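Look first at what sits around the reacting atoms in this reaction: `N#CC[C:6](CC#N)=[S+:2][O-:3].FC(F)(F)OC[C:9]#[CH:4]>>N#CC[C:6]1(CC#N)[S:2][O:3][C:9](COC(F)(F)F)=[CH:4]1`. As drawn, from left to right, this step is a 1,3-dipolar cycloaddition of a sulfine (a thiocarbonyl oxide) to an alkyne. On the left you have two molecules. What sits on C6, the carbon of the sulfine? Two identical cyanomethyl groups. The sulfine unit itself runs C6, S2, O3: a double bond from C6 to S2, a formal positive charge on S2 and a formal negative charge on O3. The second molecule is a terminal alkyne, with its triple bond between C9 and C4. What does each of those two carbons bear? C4 bears the terminal hydrogen, and C9 bears a methylene group that links it to a trifluoromethoxy group. And on the right? You find one molecule, with a five-membered ring in which sulfur and oxygen are neighbours. Which bonds are new there? Two bonds form: C6-C4 joins the sulfine carbon to the hydrogen-bearing alkyne carbon, and O3-C9 joins the sulfine oxygen to the alkyne carbon with the methylene group. Which bonds are gone? The drawing shows none lost outright. C6-S2 drops to a single bond, and C4-C9, triple on the left, is drawn double on the right. What has become of the formal charges? S2 and O3 are drawn uncharged on the right. Energies, geometries and harmonic frequencies alike come from B3LYP-D3(BJ)/def2-SVP, gas phase; the class is one in which two molecules become one; for both reaction energies the reactant side's energy is taken off the product side's: a difference between the separate, relaxed molecules of the two sides; each species counts as an ideal gas at 1 atm, 298.15 K. The correction of this step is +18.1 kcal/mol: its reaction energy is -68.2 kcal/mol in electronic energy and -50.1 kcal/mol in free energy. By itself the entropy term is +14.9 kcal/mol: of two molecules' translation and rotation only one molecule's is left in the product; zero-point energy and thermal enthalpy make up the other +3.2 kcal/mol of the correction. Across all classes, over 22,021 computed steps in which two molecules become one (none larger than 28 non-hydrogen atoms), around a median of +18.1 kcal/mol, four in five of the corrections lie from +16.1 kcal/mol to +19.7 kcal/mol; where no class is known, add 18.1 kcal/mol to the electronic reaction energy and keep a margin of 2.0 kcal/mol. The margin is too narrow for some kinds of joining, though, whose correction is only about 15 kcal/mol. Within the class, over 679 counted steps, the correction has its median at +17.8 kcal/mol; +16.3 kcal/mol to +19.2 kcal/mol holds four of five; the step told here stands inside that range. With the class known, add 17.8 kcal/mol to a further step's electronic reaction energy to get the one in free energy, with a margin of 1.5 kcal/mol, that range's farthest reach from its median; both margins are on the correction between the two kinds of energy, neither on the level's own error. On this step the rule by the count of molecules gives -50.1 kcal/mol, which is the computed value to the tenth. With the class known, -68.2 kcal/mol plus 17.8 kcal/mol comes to -50.4 kcal/mol, which leaves 0.3 kcal/mol to the computed -50.1 kcal/mol, inside the class's margin of 1.5 kcal/mol; on this step the rule by the count of molecules is the closer of the two. A basis as small as def2-SVP describes oxidised sulfur poorly. On the same geometries the more reliable ωB97M-V/def2-TZVP gives this step an electronic reaction energy of -57.0 kcal/mol.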